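In `O=[C:2]1[CH2:4][C@H:3](c2ccc(Br)cc2)[CH2:6]1>>O=[C:2]=[CH2:4].Brc1ccc([CH:3]=[CH2:6])cc1`, what has to happen to the bonds C4-C3, C6-C2, C4-C2 and C3-C6?

The step drawn here, read from left to right, is a [2+2] cycloreversion of a cyclobutanone to a ketene and an alkene.

C4-C3 and C6-C2 break. In the drawn ring these two bonds lie opposite each other and share no atom. C4-C2 rises to a double bond, and C3-C6 rises to a double bond. No pair of atoms that stands apart in the reactant ends up bonded: each double bond arises on a link already present.

What is the molecule on the left? The reactant `O=[C:2]1[CH2:4][CH:3](c2ccc(Br)cc2)[CH2:6]1` is a cyclobutanone, with a four-membered ring of carbon atoms. Its ring atoms run C2, C4, C3, C6 and back to C2.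

What sits at the reacting atoms? C2 is the carbonyl carbon and bears the oxygen. C4 and C6 are methylene carbons, each bonded to C2 and to C3. C3 carries one hydrogen and a para-bromophenyl group, with the bromine on the benzene ring opposite the point of attachment.

What stands on the right? The ring is gone, and two molecules stand in its place. The ketene `[CH2:4]=[C:2]=O` has C2 doubly bonded to the oxygen and to C4, a methylene end. The alkene `[CH2:6]=[CH:3]c1ccc(Br)cc1` has its new double bond at C3-C6, with C3 bearing the hydrogen and the para-bromophenyl group, and C6 a methylene end.

What stays untouched? No hydrogen changes its carbon, the carbon-bromine bond and the benzene ring are unchanged, and no atom bears a formal charge on either side.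

On geometries from B3LYP-D3(BJ)/def2-SVP throughout: electronic energies in the gas phase, with barriers from the reactant at its lowest located minimum. At B3LYP-D3(BJ)/def2-SVP this step's barrier is 39.6 kcal/mol, at ωB97M-V/def2-TZVP 48.7 kcal/mol: a move by +9.1 kcal/mol. That move has a median of +5.6 kcal/mol in its class (43 steps computed alike) and runs from +4.2 kcal/mol to +8.9 kcal/mol in eight of ten: this step lies over the upper end of that span. A next step of this class computed alike: its barrier at B3LYP-D3(BJ)/def2-SVP plus the class's median, give or take 3.3 kcal/mol, is what to expect at ωB97M-V/def2-TZVP: it held in eight of ten or more of these steps. For this step the sum did not come within the allowance: 45.2 kcal/mol, 3.5 kcal/mol from its barrier at ωB97M-V/def2-TZVP; without the median added the miss is 9.1 kcal/mol; this step is one of the 43 steps counted.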